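Which groups sit around the reacting atoms? In `C1C[C:5]([CH3:7])=[C:1]([C:3](C2CC2)=[O:2])C1` the carbonyl carbon C3 carries O2 and a cyclopropyl group and is bonded to C1. C1 belongs to a five-membered ring and is double-bonded to C5, the ring carbon that carries the methyl carbon C7.

What happens to these atoms? The step as drawn is `C1C[C:5]([CH3:7])=[C:1]([C:3](C2CC2)=[O:2])C1>>C1C[C:5](=[CH2:7])/[C:1](=[C:3](/C2CC2)[OH:2])C1`. As drawn, from left to right, this step is a [1,5] sigmatropic shift of hydrogen from a methyl group, cis to the carbonyl group, to the oxygen of an enone or enal, giving a dienol. The H7-C7 bond breaks and the H7-O2 bond forms. C7-C5 rises to a double bond and C5-C1 drops to a single bond. C1-C3 rises to a double bond and C3-O2 drops to a single bond. The product carries a hydroxyl group on C3 and a methylene end on C5.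

How should the energy of the step come out? The forecaster reasoned that a ketone should lie below its enol. It thought the conjugation of the product and the cyclopropyl group would give some of that back. It expected the exocyclic methylene to cost a little against the ring.

How high should the barrier be? The forecaster judged that the hydrogen would travel a fairly long distance between carbon and oxygen. It expected the uphill energy of the step to push the barrier further up.

What does the saddle point cost? Unless something else is named, barriers are counted from the reactant at its lowest located minimum and given in electronic energy, in the gas phase, at ωB97M-V/def2-TZVP//B3LYP-D3(BJ)/def2-SVP. The calculation finds a 32.5 kcal/mol barrier at ωB97M-V/def2-TZVP//B3LYP-D3(BJ)/def2-SVP in the gas phase, in electronic energy, above the reactant at its lowest located minimum. The blind forecast of 39.0 kcal/mol for the barrier in electronic energy above the reactant at its lowest located minimum at ωB97M-V/def2-TZVP//B3LYP-D3(BJ)/def2-SVP in the gas phase turned out 6.5 kcal/mol too high.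

What do the other kinds of energy say? Zero-point energy is the first thing to include, and with it the step shows a 29.8 kcal/mol barrier at ωB97M-V/def2-TZVP//B3LYP-D3(BJ)/def2-SVP in the gas phase, in electronic energy with zero-point energy, above the reactant at its lowest located minimum.

The enthalpy of activation is the heat content of the saddle point minus that of the reactant, with vibrational, rotational and translational energy counted in both. That quantity comes out as a 29.1 kcal/mol barrier at ωB97M-V/def2-TZVP//B3LYP-D3(BJ)/def2-SVP in the gas phase, in enthalpy, above the reactant at its lowest located minimum.

Free energy is next, as a 31.2 kcal/mol barrier at ωB97M-V/def2-TZVP//B3LYP-D3(BJ)/def2-SVP in the gas phase, in free energy (harmonic, 1 atm), above the reactant at its lowest located minimum. The low modes get their own treatment in a 30.7 kcal/mol barrier at ωB97M-V/def2-TZVP//B3LYP-D3(BJ)/def2-SVP in the gas phase, in free energy (low modes after Grimme, 1 atm), above the reactant at its lowest located minimum. The other standard state yields a 31.2 kcal/mol barrier at ωB97M-V/def2-TZVP//B3LYP-D3(BJ)/def2-SVP in the gas phase, in free energy (harmonic, 1 M), above the reactant at its lowest located minimum. With the low modes treated again, the computed value is a 30.7 kcal/mol barrier at ωB97M-V/def2-TZVP//B3LYP-D3(BJ)/def2-SVP in the gas phase, in free energy (low modes after Grimme, 1 M), above the reactant at its lowest located minimum.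

From where is the count taken? The reactant is one molecule. The path has a starting point of its own, and from there the calculation reports a 32.5 kcal/mol barrier at ωB97M-V/def2-TZVP//B3LYP-D3(BJ)/def2-SVP in the gas phase, in electronic energy, above the minimum at the reactant end of the path.

Where does the step lead? The step has a reaction energy of 14.7 kcal/mol at ωB97M-V/def2-TZVP//B3LYP-D3(BJ)/def2-SVP in the gas phase, in electronic energy, between the minima at the two ends of the path. The geometry calculation shows a reaction energy of 14.7 kcal/mol at B3LYP-D3(BJ)/def2-SVP in the gas phase, in electronic energy, between the minima at the two ends of the path. The end structures have a reaction energy of 14.7 kcal/mol at ωB97M-V/def2-TZVP//B3LYP-D3(BJ)/def2-SVP in the gas phase, in electronic energy, between the reactant and the product, each at its lowest located minimum. The blind forecast of 12.0 kcal/mol for the reaction energy in electronic energy between the reactant and the product, each at its lowest located minimum at ωB97M-V/def2-TZVP//B3LYP-D3(BJ)/def2-SVP in the gas phase turned out 2.7 kcal/mol too low.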